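`COC(=O)c1ccc([C:5]2=[C:6](C)[CH2:4]S[CH2:1]2)cc1>>COC(=O)c1ccc(-[c:5]2[c:6](C)[cH:4]s[cH:1]2)cc1.[H][H]`

`COC(=O)O[C:5]1=[C:6](C)[CH2:4]S[CH2:1]1>>COC(=O)O[c:5]1[c:6](C)[cH:4]s[cH:1]1.[H][H]`

Read from left to right, both reactions drawn here are of one class: each is a loss of dihydrogen from a five-membered ring (a 1,4-elimination across the ring).

The single change between the two structures is the group on C5. The 4-(methoxycarbonyl)phenyl member carries a benzene ring there, bonded to C5 through one ring carbon and bearing a methyl ester para to that carbon; the methoxycarbonyloxy member carries a methyl carbonate, bonded to C5 through an oxygen atom. The rest of both reactants is one five-membered dihydrothiophene ring with a methyl group on it. In that ring the sulfur atom is bonded to the methylene carbons C1 and C4, C5 is bonded to C1, C6 is bonded to C4, a double bond joins C5 and C6, and the methyl group stands on C6. In both reactions the H4-C4 bond breaks, the C1-H1 bond breaks, and the H4-H1 bond forms: each methylene carbon gives up one hydrogen atom to the dihydrogen molecule. Within the ring, C4-C6 and C5-C1 gain double-bond character and C6-C5 drops to a single bond. The changed group stands on a ring carbon that takes part in none of the bonds that form or break: C5 is directly bonded to C1, one of the two carbons that give up a hydrogen atom, and lies two bonds from C4. The products are dihydrogen and a thiophene that still bears the methyl group on C6 and the changed group on C5.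

For either member a barrier is the height above the reactant at its lowest located minimum; all barriers here come from one level, B3LYP-D3(BJ)/def2-SVP, in the gas phase; the geometries come from B3LYP-D3(BJ)/def2-SVP for both kinds of energy, the harmonic frequencies from the same level; a gap is called only where it is larger than 1.0 kcal/mol; the free energies are for 298.15 K, each molecule taken as an ideal gas at 1 atm.

The 4-(methoxycarbonyl)phenyl member comes to a barrier of 59.2 kcal/mol in electronic energy, the methoxycarbonyloxy member to one of 61.9 kcal/mol; the 4-(methoxycarbonyl)phenyl member's is the lower by 2.7 kcal/mol.

For the 4-(methoxycarbonyl)phenyl member the barrier in free energy is 55.4 kcal/mol, for the methoxycarbonyloxy member it is 57.6 kcal/mol: the two lie 2.2 kcal/mol apart, and the 4-(methoxycarbonyl)phenyl member has the lower barrier.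

With the change of the kind of energy the 4-(methoxycarbonyl)phenyl member's barrier moves by -3.8 kcal/mol and the methoxycarbonyloxy member's by -4.3 kcal/mol; taken as the methoxycarbonyloxy member's barrier less the 4-(methoxycarbonyl)phenyl member's, the gap is +2.7 kcal/mol in electronic energy and +2.2 kcal/mol in free energy, a move of 0.5 kcal/mol.

Among 250 counted pairs that 218 reactions of the class form, barriers move by 4.0 kcal/mol in the median, gaps by 0.3 kcal/mol, each taken without its sign; in eight of ten pairs the gap moves by 0.6 kcal/mol at most; of the 75 pairs whose gap is called in electronic energy, the order in free energy is the same in 55, the reverse in none and too close to call in 20; the class's count takes in this pair too.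

Should a further pair of this class come up, the gap in free energy is estimated as the gap in electronic energy, plus or minus 0.6 kcal/mol in eight cases of ten; the barriers themselves move at least twice as far: 4.0 kcal/mol in the median against 0.3 kcal/mol; what is counted is what the change of the kind of energy does to a pair's gap, not the error of the harmonic treatment.

For this pair the gap's move is 0.5 kcal/mol: within the 0.6 kcal/mol that covers eight cases of ten; the order of the two holds, with the 4-(methoxycarbonyl)phenyl member the lower in electronic energy as in free energy.

How often such an estimate holds was counted on some computed cases of the class; for further cases it may hold less often.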